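`C[C:1](=[CH2:5])/[CH:6]=[CH:8]/C.O=C[CH:4]=[CH2:9]`

Six carbon atoms carry every change in this step: C1, C5, C4, C9, C8 and C6, which at the saddle point form a ring of six atoms. The diene `[CH2:5]=[C:1](C)/[CH:6]=[CH:8]/C` brings four of them, C5, C1, C6 and C8, in its s-cis shape. The aldehyde `[CH2:9]=[CH:4]C=O` brings C4 and C9. With labels the whole step is `C[C:1](=[CH2:5])/[CH:6]=[CH:8]/C.O=C[CH:4]=[CH2:9]>>C[C:1]1=[CH:6][C@@H:8](C)[CH2:9][C@@H:4](C=O)[CH2:5]1`.

Which bonds must change to reach the product `C[C:1]1=[CH:6][C@@H:8](C)[CH2:9][C@@H:4](C=O)[CH2:5]1`? Two bonds form, C5-C4 and C8-C9. In the diene, C5-C1 drops to a single bond and C6-C8 drops to a single bond, while C1-C6 rises to a double bond. In the aldehyde, C4-C9 drops to a single bond. The formyl group stays on C4, one methyl group on C1 and the other on C8. The approach is endo.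

Where do the geometries come from? The saddle point and the minima on both sides were optimised at B3LYP-D3(BJ)/def2-SVP in the gas phase. Every other level named below is a single point on those same structures.

How are the energies counted? Throughout, energies are given in electronic energy at B3LYP-D3(BJ)/def2-SVP in the gas phase, unless something else is named, and a barrier is counted from the separated molecules.

What does a change of basis set, with the same functional kept, do to the barrier of this saddle point? The single points say that in electronic energy in the gas phase, the change from B3LYP-D3(BJ)/def2-SVP to B3LYP-D3(BJ)/def2-TZVP//B3LYP-D3(BJ)/def2-SVP raises the barrier, counted from the separated molecules, by 4.5 kcal/mol.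

And what does the change to the other functional, with the basis set of the geometry kept, do to it? Here, in electronic energy in the gas phase, the change from B3LYP-D3(BJ)/def2-SVP to ωB97X-D/def2-SVP//B3LYP-D3(BJ)/def2-SVP raises the barrier, counted from the separated molecules, by 4.0 kcal/mol.

How high, then, is the barrier at each of the three levels, taken in that order? The geometry's own level yields a barrier in electronic energy above the separated molecules at B3LYP-D3(BJ)/def2-SVP in the gas phase that comes to 9.4 kcal/mol. Next comes a barrier in electronic energy above the separated molecules at B3LYP-D3(BJ)/def2-TZVP//B3LYP-D3(BJ)/def2-SVP in the gas phase that comes to 14.0 kcal/mol. The third entry is a barrier in electronic energy above the separated molecules at ωB97X-D/def2-SVP//B3LYP-D3(BJ)/def2-SVP in the gas phase that comes to 13.4 kcal/mol.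

What lies on the far side of the saddle point, between the two reactants and the cyclohexene product? The optimised minima give a reaction energy in electronic energy between the separate, relaxed molecules of the two sides at B3LYP-D3(BJ)/def2-SVP in the gas phase that comes to -43.3 kcal/mol. The single point with the other basis set has a reaction energy in electronic energy between the separate, relaxed molecules of the two sides at B3LYP-D3(BJ)/def2-TZVP//B3LYP-D3(BJ)/def2-SVP in the gas phase that comes to -35.6 kcal/mol. For the remaining level the calculation finds a reaction energy in electronic energy between the separate, relaxed molecules of the two sides at ωB97X-D/def2-SVP//B3LYP-D3(BJ)/def2-SVP in the gas phase that comes to -51.5 kcal/mol. Outside that comparison, ωB97M-V/def2-TZVP, which benchmarks usually find more accurate, gives this step a barrier of 16.8 kcal/mol and a reaction energy of -44.6 kcal/mol on the same geometries.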